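From `c1ccc([C:6]#[N+:8][S-:5])cc1.C1CC1[CH:7]=[CH2:9]>>c1ccc([C:6]2=[N:8][S:5][CH2:9][C@H:7]2C2CC2)cc1` the forecaster reasoned that the linear sulfur-bearing reagent is a high-energy species. As drawn, from left to right, this step is a 1,3-dipolar cycloaddition of a nitrile sulfide to an alkene. Partner A is `[S-:5][N+:8]#[C:6]c1ccccc1`, which bears S5, C6 and N8, and partner B is `[CH2:9]=[CH:7]C1CC1`, which bears C7 and C9. In partner A the phenyl ring sits on C6, N8 stands between C6 and S5, and S5 is the terminal atom; the drawing gives N8 a formal positive charge and S5 a formal negative one. Partner B carries the cyclopropyl ring on C7, and C9 is a methylene end. Two bonds form, C6-C7 and S5-C9. C7-C9 drops to a single bond, and C6-N8 is drawn triple on the left and double on the right. The product as drawn holds a five-membered ring with the phenyl ring and the cyclopropyl ring as its substituents.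

The forecaster reasoned that so energetic a partner should react in a strongly exothermic step with a low barrier. The forecaster reasoned that the large, soft sulfur should stay at a long distance from C9 at the transition state. It expected a closer approach of C6 to C7, a bond made between two carbon atoms. It reasoned that the substituent on C7 should somewhat retard that bond. From the low barrier and the large exothermicity the forecaster concluded that the transition state should be early and should resemble the reactants. The forecaster pictured an alkene barely pyramidalised and a reagent only slightly bent.

Here the level is ωB97M-V/def2-TZVP//B3LYP-D3(BJ)/def2-SVP in the gas phase, energies are told in enthalpy and a barrier is measured from the separated molecules, save where something else is named. Over the whole step the calculation gives a reaction energy that comes to -47.9 kcal/mol between the separate, relaxed molecules of the two sides, in enthalpy at ωB97M-V/def2-TZVP//B3LYP-D3(BJ)/def2-SVP in the gas phase. The height of the climb comes next. Keeping the structures of the saddle point and of the minima on both sides as B3LYP-D3(BJ)/def2-SVP gave them, the barrier in enthalpy above the separated molecules in the gas phase is 7.4 kcal/mol at B3LYP-D3(BJ)/def2-SVP, 17.9 kcal/mol at B3LYP/6-31G(d), 11.6 kcal/mol at M06-2X/6-311+G(d,p), 11.2 kcal/mol at M06-2X/6-31G(d) and 11.2 kcal/mol at ωB97M-V/def2-TZVP. The blind forecast of 10.0 kcal/mol for the barrier in enthalpy above the separated molecules at ωB97M-V/def2-TZVP//B3LYP-D3(BJ)/def2-SVP in the gas phase was 1.2 kcal/mol too low, which counts as a hit. For the frontier orbitals of the separate molecules, the gap from the HOMO of partner B to the LUMO of partner A at B3LYP-D3(BJ)/def2-SVP, 4.6 eV, is smaller than the gap from the HOMO of partner A to the LUMO of partner B at B3LYP-D3(BJ)/def2-SVP, 6.1 eV.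

The saddle point itself has a single imaginary frequency of 367i cm-1, and along the path the bonds change in one stage. Its carbon-carbon contact comes in with a C6-C7 distance of 2.25 Å at the transition state. The forecast of 2.25 Å for C6-C7 was exactly right, which counts as a hit. The sulfur-carbon contact stands at an S5-C9 distance of 2.67 Å. The forecast of 2.50 Å for S5-C9 was 0.17 Å too short. The finished ring has a C6-C7 distance of 1.54 Å at the product end of the path and an S5-C9 distance of 1.85 Å.

The electrons tell the same structure in other terms, and the bond orders are of Wiberg's kind, in the IAO basis and the charges are IAO charges, at B3LYP-D3(BJ)/def2-SVP. The bond order of C6-C7 at the transition state, 0.29, and that of S5-C9, 0.29, are about the same. The multiple bonds of the partners carry a C6-N8 bond order of 2.12 at the transition state and a C7-C9 bond order of 1.62. On the sulfur end, the path opens with S5 with a charge of -0.11 e at the reactant end of the path and reaches S5 with a charge of 0.04 e at the transition state. The methylene end opens as C9 with a charge of -0.32 e at the reactant end of the path and then stands as C9 with a charge of -0.28 e at the transition state. In the motion across the saddle point, of the stretching of the two forming bonds in the imaginary mode, C6-C7 makes up 73%. At the transition state, C6-C7 and S5-C9 are about equally far along, with a synchronicity of 1.00 at the transition state. On average the two forming bonds stand at 30% of their change in bond order at the transition state. As to the place of the saddle point on the path, the blind forecast that the transition state would be early holds: the saddle point is early.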